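Which bonds change when this bicyclic ester gives off carbon dioxide, and how high is the barrier?

Start from the structures, with the groups on and beside the reacting atoms: `O=[C:1]1[C@@H:5]2C[C@@H](Oc3ccccc3)[C@@H:7]([CH:3]=[CH:4]2)[O:6]1>>O=[C:1]=[O:6].c1ccc(O[C@@H]2C[CH:5]=[CH:4][CH:3]=[CH:7]2)cc1`. The step drawn here, read from left to right, is a retro-Diels-Alder loss of carbon dioxide from the bicyclic adduct of a 2-pyrone and an alkene.

C1 is the carbonyl carbon of the ester: it bears the carbonyl oxygen outside the ring and is bonded to the ring oxygen O6 and to C5. O6 is bonded in turn to C7, so C1 and O6 form a bridge of two atoms between C5 and C7. These two bridgehead carbons each carry one hydrogen. C3 and C4 form a second bridge of two atoms, a carbon-carbon double bond, with C3 bonded to C7 and C4 bonded to C5. The third bridge holds no labelled atom: a methylene group on C5, bonded to a carbon that bears a phenoxy group and one hydrogen, and this carbon is bonded to C7. The phenoxy group therefore stands on the carbon beside C7, and none of its bonds changes as drawn. Set the ester bridge aside and the remaining atoms, C3, C4, C5, C7 and the two carbons of the third bridge, make up a six-membered ring of carbon.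

Two bonds break. C5-C1 breaks, and C7-O6 breaks. No bond forms between atoms that were unconnected; the other changes are changes of order. O6-C1 rises to a double bond, which gives C1 its two double bonds to oxygen in carbon dioxide. C5-C4 rises to a double bond, C3-C7 rises to a double bond, and C4-C3 drops to a single bond. The six-membered ring now holds a conjugated pair of double bonds, with one hydrogen on each of its four reacting carbons.

In this class one molecule passes through the saddle point; level, geometries and harmonic frequencies: B3LYP-D3(BJ)/def2-SVP; an ideal gas, 298.15 K, 1 atm; barriers count from the reactant at its lowest located minimum. Added here are the changes in zero-point energy and thermal enthalpy and the entropy term, which is minus the temperature times the change in entropy. In electronic energy 32.5 kcal/mol, in free energy 29.4 kcal/mol: this reaction's correction comes to -3.1 kcal/mol. The entropy term alone comes to -1.0 kcal/mol: a single molecule keeps its translation and nearly all its rotation on the way to the saddle point. 59 reactions counted for the class: a median correction of -3.1 kcal/mol, four in five between -3.6 kcal/mol and -2.7 kcal/mol; here it lies inside that range. What to try on a further reaction of the class: take off 3.1 kcal/mol, allow a margin of 0.5 kcal/mol; at least four cases in five stayed inside that. Here: 29.4 kcal/mol with the median correction, 29.4 kcal/mol by the calculation: 0.0 kcal/mol apart, inside the margin.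

How often such an estimate holds was counted on some computed cases of the class; for further cases it may hold less often.

On the same geometries the more reliable ωB97M-V/def2-TZVP gives this step an electronic barrier of 39.8 kcal/mol.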